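In `C=[C:8]=[N:7]C.C[C:1](=O)[OH:3]>>C=[C:8]([N:7](C)[C:1](C)=O)[OH:3]`, N7 carries a methyl group and its neighbour C8 carries a methylene end, while C1 carries a methyl group and a carbonyl oxygen beside O3. The steps classed with this one are steps that start from two molecules, taken from a public data set and computed anew; they share one pattern of bonds with it: a carbon-nitrogen bond forms, a carbon-oxygen bond forms, a carbon-oxygen bond breaks and a carbon-nitrogen double bond becomes a single bond. For the class it counts which bonds change and which of them share an atom, nothing else in the molecules; no member has more than 10 non-hydrogen atoms. The nitrogen partner is a ketenimine: the methylene carbon, C8 and N7 form a chain joined by two double bonds, with C8 in the middle bearing no hydrogen. The other partner is acetic acid, and O3 is its hydroxyl oxygen. C1, with its methyl group and carbonyl oxygen, is an acetyl group. That acetyl group parts from O3 as C1-O3 breaks, and it goes to the nitrogen as the new bond N7-C1 forms. O3 goes to the middle carbon of the chain as the new bond C8-O3 forms. N7-C8 drops to a single bond. At the saddle point, N7, C8, O3 and C1 form a ring of four atoms. New in the product `C=[C:8]([OH:3])[N:7](C)[C:1](C)=O` are an acetyl group on N7, beside its methyl group, and a hydroxyl group on C8, which still bears the methylene end through its double bond. The geometries come from B3LYP-D3(BJ)/def2-SVP; the barriers, electronic energies in the gas phase, count from the separated molecules. This step's barrier reads 50.8 kcal/mol at B3LYP/def2-SVP and 45.4 kcal/mol at B3LYP-D3(BJ)/def2-SVP, a move by -5.4 kcal/mol. Its class, 70 steps computed alike, has a median of -5.7 kcal/mol for that change, with eight of ten from -7.2 kcal/mol to -4.4 kcal/mol: this step lies inside that span. For a next step computed alike expect the barrier at B3LYP-D3(BJ)/def2-SVP within 1.5 kcal/mol of its barrier at B3LYP/def2-SVP plus the class's median: it held in eight of ten or more of these steps. Left as it stands, this step's 50.8 kcal/mol at B3LYP/def2-SVP lies 5.4 kcal/mol from its barrier at B3LYP-D3(BJ)/def2-SVP; the sum with the median, 45.1 kcal/mol, is 0.3 kcal/mol off, within the allowance. This step is one of the 70 steps counted.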